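Take nothing on trust; start with what the drawing can vouch for. The reaction as drawn is `O=[N+]([O-])c1ccc([C:5]#[N+:2][CH2-:1])cc1.N#CC[C:3]#[CH:6]>>N#CC[C:3]1=[CH:6][CH2:1][N:2]=[C:5]1c1ccc([N+](=O)[O-])cc1`. On the left stand two molecules. In the first, C5 carries a benzene ring with a nitro group in the para position, and C5 is triple-bonded to N2, which bears a formal plus charge. N2 is joined to C1, a methylene end with a formal minus charge. In the second molecule, C3 and C6 are the two carbons of a triple bond. C6 carries one hydrogen, and C3 carries a methylene group that leads on to a cyano group. Neither the nitro group nor the cyano group is bonded directly to a reacting atom: a ring lies between the nitro group and C5, a methylene group between the cyano group and C3. Two bonds form, C5-C3 and C1-C6. The product as drawn holds a five-membered ring. C3-C6 and C5-N2 are each drawn triple on the left and double on the right, and C1-N2 is drawn single on both sides.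

As drawn, from left to right, this step is a 1,3-dipolar cycloaddition of a nitrile ylide to an alkyne.

A drawing is silent on energies and distances; for those a sceptic has to go to the calculation. The level is B3LYP-D3(BJ)/def2-SVP in the gas phase, the energies are given in electronic energy and a barrier is counted from the complex of the two partners, unless something else is named. Further, the bond orders are of Wiberg's kind, in the IAO basis. Start with the two pairs of atoms that have to end up bonded. On the climb, how long are C5-C3 and C1-C6, and what bond orders do they carry? 24% into the stretch of the path in which the bonds change, the electronic energy at B3LYP-D3(BJ)/def2-SVP in the gas phase stands at 9.7 kcal/mol above the complex of the two partners; C5-C3 is 2.48 Å long (bond order 0.16), C1-C6 is 2.49 Å long (0.18).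

One point on a slope is one point only, and a sceptic wants the top of it. Where, then, does the transition state lie? The transition state is reached at 28% of the stretch of the path in which the bonds change. And how high is that top? The climb comes out as a barrier of 9.8 kcal/mol above the complex of the two partners, in electronic energy at B3LYP-D3(BJ)/def2-SVP in the gas phase. Beside it stands a barrier of 11.4 kcal/mol above the complex of the two partners, in electronic energy at ωB97M-V/def2-TZVP//B3LYP-D3(BJ)/def2-SVP in the gas phase. How far have the bond changes come at that transition state? Judged by how far the bond changes have come at the transition state, 20% on average (under 40% early, over 60% late), the transition state is early; the per cent of the stretch says where it lies on the way, which is another measure.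

Past the barrier, how long are C5-C3 and C1-C6, and what bond orders do they reach? 98% into the stretch of the path in which the bonds change, the electronic energy at B3LYP-D3(BJ)/def2-SVP in the gas phase stands at 69.5 kcal/mol below the complex of the two partners; C5-C3 is 1.66 Å long (bond order 0.97), C1-C6 is 1.55 Å long (1.00). The point at 98% of that stretch is not the path's end: its energy stands 17.1 kcal/mol above the minimum at the product end of the path. The calculation gives a reaction energy that comes to -86.6 kcal/mol between the minima at the two ends of the path, in electronic energy at B3LYP-D3(BJ)/def2-SVP in the gas phase.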